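`c1ccc(O[C:6]([CH2:7][CH2:4][CH:2]=[CH2:3])=[CH2:1])cc1`

The ring in which the bonds change is the ring of six reacting atoms at the saddle point, a chair made of C1, C6, C7, C4, C2 and C3. The labelled reaction is `c1ccc(O[C:6]([CH2:7][CH2:4][CH:2]=[CH2:3])=[CH2:1])cc1>>c1ccc(O[C:6](=[CH2:7])[CH2:1][CH2:3][CH:2]=[CH2:4])cc1`. Without labels, the reactant is `C=CCCC(=C)Oc1ccccc1` and the product is `C=CCCC(=C)Oc1ccccc1`. The two sides are one and the same structure, and the labels alone tell them apart. As drawn, from left to right, this step is a Cope rearrangement.

Start with the reactant. It is a phenyl ether: an oxygen joins a benzene ring to C6, and C6 is a carbon of a double bond whose other carbon is the methylene end C1. From C6 a chain of two methylene carbons, C7 and C4, runs to C2, and C2 is double-bonded to the methylene end C3. Read along the chain, the atoms run C1, C6, C7, C4, C2, C3, with a double bond at each end and the single bond C4-C7 in the middle.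

Now the changes. C3-C1 forms, joining the two methylene ends. C4-C7 breaks, parting the two methylene carbons of the chain. That makes one bond formed and one bond broken, and the double bonds shift to match. C2-C4 rises to a double bond, and C7-C6 rises to a double bond. C3-C2 drops to a single bond, and C6-C1 drops to a single bond.

Next, what the reacting atoms carry. The phenoxy group stands on C6, and it is the one substituent on any of the six. C6 carries no hydrogen, and C2 carries one hydrogen. C1, C3, C4 and C7 each carry two hydrogens, on both sides of the arrow. The six atoms fall into two three-carbon units: C1, C6, C7 with the phenoxy group on its middle carbon, and C3, C2, C4 with a hydrogen on its middle carbon.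

In the product, the oxygen still stands on C6, and the benzene ring is untouched. C6 now has its double bond to the methylene end C7 and a single bond to C1. The chain runs from C6 through C1 and C3 to C2, and C2 is double-bonded to the methylene end C4.

Energies are electronic, at B3LYP-D3(BJ)/def2-SVP in the gas phase, counted from the minimum at the reactant end of the path; how far a bond has come means the share made of its change in Wiberg bond order between the path's two ends. This step's barrier is 32.4 kcal/mol and its reaction energy -1.7 kcal/mol. The saddle point in numbers: C3-C1 2.02 Å (bond order 0.51) and C4-C7 2.02 Å (bond order 0.51). There the two forming and breaking bonds have come 50% of their way on the mean; in its class, 509 steps computed alike, the median is 49% and eight of ten lie between 47% and 53%: this step lies inside that span. Cut in two at their median reaction energy, -2.0 kcal/mol, these steps part so: the half with the lower reaction energies has its saddle points at a median of 48%, the other half at 50%: in this class the bonds have come less far at the saddle points of the steps with the lower reaction energies; this step is of the half with the higher reaction energies. Three classes, computed alike and ordered by their median reaction energies, each with that median and, behind it, the median of how far the bonds have come at its saddle points: 67 steps of the kind a diimide reduction of an alkyne: -89.5 kcal/mol, 15%; 43 steps of the kind a retro-Diels-Alder loss of an alkene from a bicyclooctadiene to an arene: -10.3 kcal/mol, 50%; this step's own class, 509 steps: -2.0 kcal/mol, 49%. In this step's class the bonds have come within 4 points of the class's median in eight of ten or more of the steps: so much to allow for on a next step of the class; less far the lower that next step's reaction energy.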